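`C/[CH:6]=[CH:1]/CO.FC(F)(F)[C:3](=[O:5])[O:7][OH:2]`

C6-O2, C1-O2 and H2-O5 have to form and O2-H2 and O2-O7 have to break in `C/[CH:6]=[CH:1]/CO.FC(F)(F)[C:3](=[O:5])[O:7][OH:2]>>C[C@@H:6]1[C@@H:1](CO)[O:2]1.FC(F)(F)[C:3]([OH:5])=[O:7]`. As drawn, from left to right, this step is an epoxidation of an alkene by a peracid (the Prilezhaev reaction). Reading the drawing: O2 starts out bonded to O7 and H2 and ends up bridging C1 and C6. C6-C1 drops to a single bond, O7-C3 rises to a double bond, and C3-O5 drops to a single bond. One product, `C[C@H:6]1[O:2][C@@H:1]1CO`, has a three-membered ring. The other product is `[O:7]=[C:3]([OH:5])C(F)(F)F`, with the former H2 on O5.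

Note to self: this one saddle point carries several correct barriers. How high is it in each kind of energy? From where is it counted? What does each choice do to the number?

For everything below, the level is ωB97M-V/def2-TZVP//B3LYP-D3(BJ)/def2-SVP in the gas phase and the energies are given in electronic energy, unless something else is named; a barrier is counted from the separated molecules. Start with the plain count: the saddle point has a 13.2 kcal/mol barrier in electronic energy above the separated molecules at ωB97M-V/def2-TZVP//B3LYP-D3(BJ)/def2-SVP in the gas phase. What happens once zero-point energy goes in? The calculation has a 13.3 kcal/mol barrier in electronic energy with zero-point energy above the separated molecules at ωB97M-V/def2-TZVP//B3LYP-D3(BJ)/def2-SVP in the gas phase. Enthalpy is the next kind, and here the saddle point carries a 13.2 kcal/mol barrier in enthalpy above the separated molecules at ωB97M-V/def2-TZVP//B3LYP-D3(BJ)/def2-SVP in the gas phase. Now free energy, harmonic treatment first: the saddle point comes out with a 24.9 kcal/mol barrier in free energy (harmonic, 1 atm) above the separated molecules at ωB97M-V/def2-TZVP//B3LYP-D3(BJ)/def2-SVP in the gas phase. The other standard state in the same harmonic treatment brings a 23.0 kcal/mol barrier in free energy (harmonic, 1 M) above the separated molecules at ωB97M-V/def2-TZVP//B3LYP-D3(BJ)/def2-SVP in the gas phase.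

Low modes after Grimme: each vibration's entropy is placed between that of a harmonic oscillator and that of a free rotor, the softer the vibration the closer to the rotor, while zero-point energy and enthalpy stay harmonic. With that treatment the calculation reaches a 26.2 kcal/mol barrier in free energy (low modes after Grimme, 1 atm) above the separated molecules at ωB97M-V/def2-TZVP//B3LYP-D3(BJ)/def2-SVP in the gas phase. Its partner in the other standard state is a 24.3 kcal/mol barrier in free energy (low modes after Grimme, 1 M) above the separated molecules at ωB97M-V/def2-TZVP//B3LYP-D3(BJ)/def2-SVP in the gas phase.

Up to here the zero has been the separated molecules. The two partners also meet in a complex, the minimum at the reactant end of the path. What does the barrier look like from there? In electronic energy the saddle point stands at a 19.6 kcal/mol barrier in electronic energy above the complex of the two partners at ωB97M-V/def2-TZVP//B3LYP-D3(BJ)/def2-SVP in the gas phase. For free energy with low modes after Grimme, the same zero gives a 19.7 kcal/mol barrier in free energy (low modes after Grimme, 1 atm) above the complex of the two partners at ωB97M-V/def2-TZVP//B3LYP-D3(BJ)/def2-SVP in the gas phase.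

How far apart do the two zeros lie? Counted from the complex of the two partners the barrier in electronic energy at B3LYP-D3(BJ)/def2-SVP in the gas phase is 9.9 kcal/mol higher than counted from the separated molecules. One caution: in a basis of this size each partner borrows the other's basis functions once the two are close, which lowers the complex and the transition state by a few kcal/mol against the separated molecules (basis-set superposition).

Where does the step lead? The step has a -65.6 kcal/mol reaction energy in electronic energy between the minima at the two ends of the path at ωB97M-V/def2-TZVP//B3LYP-D3(BJ)/def2-SVP in the gas phase. Its companion figure is a -66.6 kcal/mol reaction energy in electronic energy between the minima at the two ends of the path at B3LYP-D3(BJ)/def2-SVP in the gas phase.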